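Here is the step: `C[C:6](c1ccc(-c2cccc(N)c2)s1)=[O:3].[FeH2:8]<-1<-2(<-[C-]#[O+])<-[NH:4](CC[P]1(c1ccccc1)c1ccccc1)CC[P:2]2(c1ccccc1)c1ccccc1>>C[C@@H:6](c1ccc(-c2cccc(N)c2)s1)[O-:3].[FeH+:8]<-1<-2(<-[P:2](c3ccccc3)(CC[NH:4]1CC[P]2(c1ccccc1)c1ccccc1)c1ccccc1)<-[C-]#[O+]`. Walk the start from the far end of the organic partner. A benzene ring carries an amino group, and that ring is bonded to a thiophene ring. The thiophene ring carries C6, a ketone carbon that holds a methyl group and the oxygen O3. Across from this ketone stands the iron complex. The ligands of Fe8 at the start include carbon monoxide and an amine pincer with two diphenylphosphino arms. Each arm reaches N4 through an ethane bridge. Fe8 also carries H8a and H8b, and N4 carries H4. The step is the shift of a hydride from a pincer complex of iron to a carbonyl group, as far as the ion pair. As the drawing has it, C6-H8a forms, and Fe8-H8a breaks. The source of the energies and geometries is OrbMol v2, which is a neural network potential. In the end drawing, C6 carries the former H8a, the methyl group, the thiophene ring and O3, which now bears a negative charge. Fe8 bears a positive charge there, and it keeps H8b, the carbon monoxide, N4 and both phosphorus atoms.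

The drawing leaves some matters open. Do the partners start apart? At the start the two drawn molecules lie together as a single complex. Does H8a leave the metal for good? The drawing leaves it out, but at the end H8a is still held by Fe8 as well. Where does H4 go, and what becomes of the two ions? At the end H4 is still on N4 and holds O3, and the two ions lie together as a pair. Bond lengths at the start and the end are left out, as too few were checked.

What does the saddle point look like? At the saddle point C6-H8a stands at 1.58 Å, and Fe8-H8a is 1.68 Å in the transition state. Does the oxygen already reach towards N4 through H4? O3···H4 stands at 1.71 Å in the transition state, and N4-H4 stands at 1.04 Å at the transition state. What of the carbonyl group itself? O3-C6 reads 1.26 Å in the transition structure. How do the other atoms sit on the iron? Fe8-H8b comes to 1.53 Å at the saddle point, and Fe8-N4 is 2.06 Å in the transition structure. Fe8-P2 is 2.20 Å at the transition state.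

What does the climb cost? OrbMol v2 was fitted to ωB97M-V/def2-TZVPD, and a small network trained at that level on like steps corrected its electronic energies. Which spin state applies? All three points were computed with paired spins, as a singlet. Barriers count from the starting minimum, in gas-phase electronic energy. The path passes through a saddle point 11.2 kcal/mol above the start. The barrier starts from a single conformer and arrangement of the partners, and a lower one is not ruled out. The second minimum sits 8.0 kcal/mol above the first. That leaves a barrier that comes to 3.2 kcal/mol for the way back. One caution for your notes: zero-point energy is not part of the electronic energies, and a hydrogen moves in this step.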